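Notes on this step, for later. Start with what the forecaster could see: the structures on both sides of the arrow, the bonds that change, the level and the medium. It could see no number from the calculation, neither an energy nor a length.

The step as drawn: `CC(=O)[CH:9]=[N+:1]=[N-:6].Clc1ccccc1C[C:2]#[CH:8]>>CC(=O)[C@H:9]1[N:1]=[N:6][C:2](Cc2ccccc2Cl)=[CH:8]1`. The step drawn here, read from left to right, is a 1,3-dipolar cycloaddition of a diazo compound to an alkyne. Partner A is `CC(=O)[CH:9]=[N+:1]=[N-:6]`, which bears N1, N6 and C9, and partner B is `[CH:8]#[C:2]Cc1ccccc1Cl`, which bears C2 and C8.

Reading the drawing: C9 bears the acetyl group and one hydrogen and is double-bonded to N1, and N1 is bonded to the end nitrogen N6. C8 is the terminal alkyne carbon with its hydrogen. C2 is the inner alkyne carbon and carries the benzyl group with the chlorine on its ring. Two bonds form, C9-C8 and N6-C2, and the product holds a five-membered ring of C9, N1, N6, C2 and C8. C9-N1 drops to a single bond, and C8-C2, triple on the left, is drawn double on the right. C9 becomes the saturated ring carbon and keeps its acetyl group.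

The forecaster reasoned that the acetyl group would pull electron density out of the dipole. The forecaster judged the alkyne essentially unactivated. The forecaster thought the two partners poorly matched electronically. It reasoned from that mismatch to a figure for the barrier above their complex.

The forecaster expected C9-C8 to be shorter than N6-C2 at the transition state. It reasoned that C9 was the most nucleophilic site and that C8 was the easiest carbon to reach. The forecaster pictured both forming bonds still stretched and the ring still open at the transition state. It concluded that the transition state would be central.

Now the calculation, and energies come with a convention: the level is B3LYP-D3(BJ)/def2-TZVP//B3LYP-D3(BJ)/def2-SVP in the gas phase, the energies are given in free energy (low modes after Grimme, 1 atm) and a barrier is counted from the complex of the two partners, unless something else is named. The step has to clear a 23.6 kcal/mol barrier above the complex of the two partners, in free energy (low modes after Grimme, 1 atm) at B3LYP-D3(BJ)/def2-TZVP//B3LYP-D3(BJ)/def2-SVP in the gas phase. The blind forecast of 24.0 kcal/mol for the barrier in free energy (low modes after Grimme, 1 atm) above the complex of the two partners at B3LYP-D3(BJ)/def2-TZVP//B3LYP-D3(BJ)/def2-SVP in the gas phase proved 0.4 kcal/mol too high, which counts as a hit. The step as a whole carries a -32.5 kcal/mol reaction energy between the minima at the two ends of the path, in free energy (low modes after Grimme, 1 atm) at B3LYP-D3(BJ)/def2-TZVP//B3LYP-D3(BJ)/def2-SVP in the gas phase. Along the path the bonds change in one stage.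

On to the geometry of the saddle point. It is the s-trans form, with the oxygen of the carbonyl group on C9 on the side of its bond to C9 away from C9-N1, and the reacting atoms form a ring of five. The optimised structure has C9-C8 at 2.22 Å at the transition state. The forecast of 2.22 Å for C9-C8 proved exactly right, which counts as a hit. The nitrogen-carbon contact comes in as N6-C2 at 2.27 Å. The forecast of 2.52 Å for N6-C2 proved 0.25 Å too long. The finished ring has C9-C8 at 1.49 Å at the product end of the path and N6-C2 at 1.43 Å.

Next the bonding. The charges are IAO charges and the bond orders are of Wiberg's kind, in the IAO basis, at B3LYP-D3(BJ)/def2-SVP. The bond order of C9-C8 at the transition state, 0.31, and that of N6-C2, 0.27, are about the same. The bonds already present in the partners show C9-N1 with a bond order of 1.26 at the transition state, C8-C2 with a bond order of 2.53 and N1-N6 with a bond order of 2.29. For the free partners, the gap from the HOMO of partner A to the LUMO of partner B at B3LYP-D3(BJ)/def2-SVP, 6.2 eV, is larger than the gap from the HOMO of partner B to the LUMO of partner A at B3LYP-D3(BJ)/def2-SVP, 4.6 eV. On charge passing between them, partner A has given up 0.05 e of charge at the transition state, and partner B has taken up 0.05 e of charge at the transition state.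

How far have the new bonds come? C9-C8 has covered 30% of the way to its product bond order at the transition state, and N6-C2 has covered 25% of the way to its product bond order. The two forming bonds have made 27% of their change in bond order on average. The blind forecast that the transition state would be central does not hold: this is an early transition state. For steps of this kind the more reliable ωB97M-V/def2-TZVP puts the reaction energy about 8 kcal/mol lower than B3LYP-D3(BJ)/def2-TZVP does, which would make it about -40 kcal/mol in free energy for this step.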